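Look at what sits on the reacting atoms in `O=C[c:7]1[cH:3][cH:8]o[cH:5]1.FC[CH:1]=[O:2]>>O=C[C:7]1=[CH:3][C@@H:8]2O[C@H:5]1[O:2][C@H:1]2CF`. In the aldehyde, C1 carries a fluoromethyl group and O2 is its carbonyl oxygen. In the furan ring, the formyl group sits on C7. C5 is bonded directly to C7, and C8 is joined to C7 through C3. C5 and C8 are the two ring carbons bonded to the ring oxygen. Two bonds form: C8-C1 and C5-O2. C1-O2 drops to a single bond and C3-C7 rises to a double bond. In the product C8, C1, O2, C5, C7 and C3 make a six-membered ring, bridged by the old ring oxygen.

As drawn, from left to right, this step is a hetero-Diels-Alder reaction of a diene with a heterodienophile.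

The forecaster reasoned that giving up the delocalization of the furan ring would cost energy and push the barrier up. It reasoned that the formyl group would make the ring a poorer partner for the aldehyde. The forecaster judged that two new sigma bonds would have to pay for the lost carbonyl pi bond and the lost ring delocalization. The forecaster concluded that the reaction should run only mildly downhill.

For the numbers themselves, the level is ωB97M-V/def2-TZVP//B3LYP-D3(BJ)/def2-SVP in the gas phase, the energies are given in electronic energy and a barrier is counted from the separated molecules, unless something else is named. In the calculation the step has a barrier that comes to 22.8 kcal/mol above the separated molecules, in electronic energy at ωB97M-V/def2-TZVP//B3LYP-D3(BJ)/def2-SVP in the gas phase. The blind forecast of 30.0 kcal/mol for the barrier in electronic energy above the separated molecules at ωB97M-V/def2-TZVP//B3LYP-D3(BJ)/def2-SVP in the gas phase proved 7.2 kcal/mol too high.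

A synthetic chemist will want to know which number to carry away, so take the kinds of energy in turn. Next in line is a barrier that comes to 25.0 kcal/mol above the separated molecules, in electronic energy with zero-point energy at ωB97M-V/def2-TZVP//B3LYP-D3(BJ)/def2-SVP in the gas phase. The enthalpy of activation is the heat content of the transition state minus that of the starting materials, with vibrational motion included. Here that heat term appears as a barrier that comes to 24.0 kcal/mol above the separated molecules, in enthalpy at ωB97M-V/def2-TZVP//B3LYP-D3(BJ)/def2-SVP in the gas phase. The free-energy entry is a barrier that comes to 38.5 kcal/mol above the separated molecules, in free energy (harmonic, 1 atm) at ωB97M-V/def2-TZVP//B3LYP-D3(BJ)/def2-SVP in the gas phase. A different treatment of the low modes gives a barrier that comes to 38.6 kcal/mol above the separated molecules, in free energy (low modes after Grimme, 1 atm) at ωB97M-V/def2-TZVP//B3LYP-D3(BJ)/def2-SVP in the gas phase. A different standard state on the harmonic number gives a barrier that comes to 36.6 kcal/mol above the separated molecules, in free energy (harmonic, 1 M) at ωB97M-V/def2-TZVP//B3LYP-D3(BJ)/def2-SVP in the gas phase. Making both changes gives a barrier that comes to 36.7 kcal/mol above the separated molecules, in free energy (low modes after Grimme, 1 M) at ωB97M-V/def2-TZVP//B3LYP-D3(BJ)/def2-SVP in the gas phase.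

Where does the count start? The other zero is the minimum at the reactant end of the path, which gives a barrier that comes to 27.2 kcal/mol above the complex of the two partners, in electronic energy at ωB97M-V/def2-TZVP//B3LYP-D3(BJ)/def2-SVP in the gas phase. The same minimum yields a barrier that comes to 27.0 kcal/mol above the complex of the two partners, in enthalpy at ωB97M-V/def2-TZVP//B3LYP-D3(BJ)/def2-SVP in the gas phase. Its free-energy counterpart is a barrier that comes to 30.3 kcal/mol above the complex of the two partners, in free energy (low modes after Grimme, 1 M) at ωB97M-V/def2-TZVP//B3LYP-D3(BJ)/def2-SVP in the gas phase.

That leaves where the step leads. The blind forecast of -6.0 kcal/mol for the reaction energy in electronic energy between the separate, relaxed molecules of the two sides at ωB97M-V/def2-TZVP//B3LYP-D3(BJ)/def2-SVP in the gas phase proved 4.8 kcal/mol too low. The two sides show a -1.2 kcal/mol reaction energy between the separate, relaxed molecules of the two sides, in electronic energy at ωB97M-V/def2-TZVP//B3LYP-D3(BJ)/def2-SVP in the gas phase. The path shows a 5.1 kcal/mol reaction energy between the minima at the two ends of the path, in electronic energy at ωB97M-V/def2-TZVP//B3LYP-D3(BJ)/def2-SVP in the gas phase. The same path also shows a 10.5 kcal/mol reaction energy between the minima at the two ends of the path, in electronic energy at B3LYP-D3(BJ)/def2-SVP in the gas phase.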